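`C[Se@@:1]([CH2:7][C:2](c1ncco1)=[CH2:8])=[O:9]`

C8-O9 forms and C7-Se1 breaks in the step `C[Se@@:1]([CH2:7][C:2](c1ncco1)=[CH2:8])=[O:9]>>C[Se:1][O:9][CH2:8][C:2](c1ncco1)=[CH2:7]`. The starting material is a small molecule with one selenium centre attached to an oxazole-bearing chain of three carbons. Se1 carries a methyl group, the oxygen O9 on a double bond, and the methylene carbon C7, and it is drawn with a defined configuration. C7 is joined to C2, and C2 holds the terminal methylene C8 on a double bond. The other group on C2 is the oxazole, attached through the ring carbon that stands between the ring nitrogen and the ring oxygen. The oxazole is a five-membered ring of three carbons, one nitrogen and one oxygen. C2 carries no hydrogen. The five atoms Se1, O9, C8, C2 and C7 make up the ring at the transition state. Se1-O9 drops to a single bond, C2-C7 rises to a double bond, and C8-C2 drops to a single bond. What is new in the product is an oxygen bridge from Se1 to C8, with C7 now the terminal methylene on C2, and a selenium with no defined configuration.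

33 reactions that we have computed ourselves make up a card (a summary in numbers, counted over reactions of one class) of this reaction's class: each is, as drawn, a [2,3]-sigmatropic rearrangement of an allylic sulfoxide or selenoxide (the Mislow-Evans type); without exception they start from allyl methyl selenoxide, or an allyl methyl selenoxide with a group on the middle carbon or an (E) group on the far end carbon of the allyl part. A barrier counts from the minimum at the reactant end of the path; all energies are electronic, at ωB97M-V/def2-TZVP//B3LYP-D3(BJ)/def2-SVP in the gas phase. Half of the card's barriers lie under 16.5 kcal/mol, half over it; the middle eight tenths reach from 14.9 kcal/mol to 19.0 kcal/mol. The card checks itself: one member is left out and estimated by the median of the rest, and so each in turn; the mean miss is 1.3 kcal/mol, and 82% of the members are met within two kcal/mol. Left out in its turn, this reaction is given 16.6 kcal/mol. This reaction's calculated barrier is 16.4 kcal/mol. This barrier lies inside the span in which eight of ten of the card's barriers lie. The estimate is 0.2 kcal/mol too high; this miss is smaller than the card's mean error, 1.3 kcal/mol. At the saddle point, for C8-O9 the card's middle eight tenths run from 2.06 Å to 2.15 Å, the card's estimate is 2.12 Å, the calculated length 2.04 Å; for C7-Se1 the card's middle eight tenths run from 2.42 Å to 2.60 Å, the card's estimate is 2.51 Å, the calculated length 2.41 Å.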